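`O=c1o[cH:7][cH:2][c:8](-c2ccccc2)[cH:4]1.[CH:6]#[CH:5]>>O=C1O[C@@H:7]2[CH:2]=[C:8](c3ccccc3)[C@H:4]1[CH:6]=[CH:5]2`

`O=c1o[cH:7][cH:2][c:8](-c2ccccc2)[cH:4]1.CO[C:6]#[CH:5]>>CO[C:6]1=[CH:5][C@@H:7]2OC(=O)[C@H:4]1[C:8](c1ccccc1)=[CH:2]2`

Taken from left to right as drawn, each of the two reactions is a Diels-Alder reaction of a 2-pyrone with an alkyne.

The single change between the two reactions lies at C6: the hydrogen member carries a hydrogen atom there, the methoxy member a methoxy group. On the left-hand side of each reaction stand two separate molecules, the pyrone with a phenyl group on C8 and an alkyne whose carbons are C5 and C6; the alkyne is acetylene itself in the hydrogen member and methoxyacetylene in the methoxy member. On the right-hand side of each stands one bicyclic molecule. Its carbocycle has six members and two carbon-carbon double bonds, and the lactone unit of the former pyrone, a carbonyl carbon and a ring oxygen, bridges it. Two new bonds exist on the right-hand side, C4-C6 and C7-C5, and each joins a pyrone carbon to an alkyne carbon. No link between two atoms is lost. What changes among the remaining bonds is their multiplicity: C2-C7 drops to a single bond, as does C4-C8; C8-C2 rises to a double bond; C6-C5, triple on the left-hand side, is a double bond on the right-hand side. The methoxy group is bonded through its oxygen to C6 on both sides, directly on an atom whose bonds change. On the right-hand side, C6 holds it beside the new bond C4-C6 and the double bond C6-C5.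

Reactants and products keep the structures optimised at B3LYP-D3(BJ)/def2-SVP, at whichever level their energy is computed; a difference of 1.0 kcal/mol or less is too close to call; above that, the lower reaction energy is the more negative or less positive one; the four reaction energies are electronic energies, computed for the gas phase; for both members the reaction energy is taken between the separate, relaxed molecules of the two sides, right-hand side less left-hand side. At B3LYP/def2-SVP, -32.6 kcal/mol is computed as the reaction energy of the hydrogen member, -40.8 kcal/mol as that of the methoxy member; the methoxy member's reaction energy is the lower of the two, by 8.2 kcal/mol. The hydrogen member's reaction energy at B3LYP-D3(BJ)/def2-SVP amounts to -39.1 kcal/mol, the methoxy member's to -48.7 kcal/mol; the difference comes to 9.6 kcal/mol, and the lower value belongs to the methoxy member. The methoxy member's reaction energy less the hydrogen member's equals the energy of an exchange on paper, in which the methoxy member's reaction runs forwards and the hydrogen member's backwards. From B3LYP/def2-SVP to B3LYP-D3(BJ)/def2-SVP, -6.5 kcal/mol is the shift of the hydrogen member's reaction energy and -7.9 kcal/mol that of the methoxy member's; the difference was -8.2 kcal/mol and becomes -9.6 kcal/mol: a change of 1.4 kcal/mol. From 320 reactions of this class 550 pairs were formed and counted: this change of level shifts a reaction energy by 8.9 kcal/mol and the difference within a pair by 1.2 kcal/mol, median sizes; in eight pairs out of ten the difference changes by at most 2.3 kcal/mol; of 433 pairs with a lower member at B3LYP/def2-SVP, that member is still the lower at B3LYP-D3(BJ)/def2-SVP in 377, the other one in 4, and the call is too close in 52; the pairs counted for the class include this pair. Given a further pair from this class, take the difference at B3LYP-D3(BJ)/def2-SVP to be its value at B3LYP/def2-SVP: within 2.3 kcal/mol of that value eight times out of ten; in 377 of the 433 ranked pairs the lower member stays the same; single reaction energies are shifted at least twice as much, 8.9 kcal/mol against 1.2 kcal/mol in the median; agreement between the two settings is counted; the accuracy of either level is a separate matter. Carried over unchanged, this pair's difference would be off by 1.4 kcal/mol, within the 2.3 kcal/mol allowed; at B3LYP/def2-SVP as at B3LYP-D3(BJ)/def2-SVP, the lower reaction energy belongs to the methoxy member.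

How often such an estimate holds was counted on some computed cases of the class; for further cases it may hold less often.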